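Read from left to right, `C[S@@:9](=O)[O:1][CH2:3][C:8](C(F)F)=[CH2:4]>>C[S:9](=O)([CH2:4][C:8](C(F)F)=[CH2:3])=[O:1]` puts a methyl group and a doubly bonded oxygen on the reacting sulfur S9, and a difluoromethyl group on C8, the carbon between C3 and C4.

As drawn, from left to right, this step is a [2,3] rearrangement of an allyl sulfinate to an allyl sulfone.

What is the molecule on the left? In `[CH2:4]=[C:8]([CH2:3][O:1][S@@:9](C)=O)C(F)F`, S9 is a marked stereocentre with three drawn substituents: the methyl group, the doubly bonded oxygen and O1. O1 links S9 to the methylene carbon C3, C3 is bonded to C8, and C8 is joined by a double bond to the terminal methylene carbon C4.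

What is the molecule on the right? In `[CH2:3]=[C:8]([CH2:4][S:9](C)(=O)=[O:1])C(F)F`, S9 bears the methyl group, C4 and two doubly bonded oxygens, one of them O1, and it carries no stereo mark. C4 is a methylene carbon bonded to S9 and to C8, and C3 is the terminal methylene carbon of the double bond at C8.

Which bonds are new and which are gone? C4-S9 is the new bond, and C3-O1 is lost. C8-C3 rises to a double bond, C4-C8 drops to a single bond, and O1-S9 rises to a double bond.

The geometries come from B3LYP-D3(BJ)/def2-SVP and stay the same at both levels; each reaction energy is taken between the reactant and the product, each at its lowest located minimum; the energies are electronic, in the gas phase.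

This step's reaction energy is 1.8 kcal/mol at B3LYP-D3(BJ)/def2-SVP and -13.4 kcal/mol at ωB97M-V/def2-TZVP: a shift of -15.2 kcal/mol; so the reaction energy changes sign with the level.

In this class, with 98 steps counted, shifts run from -15.4 kcal/mol to -13.5 kcal/mol in eight cases of ten, with a median of -14.6 kcal/mol; this step, one of those counted, lies inside that span.

As to a further step of the class, the estimate of the reaction energy at ωB97M-V/def2-TZVP is the value at B3LYP-D3(BJ)/def2-SVP less 14.6 kcal/mol, give or take 1.1 kcal/mol, as far as that span reaches from the median; the margin is on the shift between the two levels alone, not on how accurate either level is.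

For this step the rule yields 1.8 kcal/mol less 14.6 kcal/mol, that is -12.8 kcal/mol, against -13.4 kcal/mol at ωB97M-V/def2-TZVP, 0.6 kcal/mol away, inside the margin; the rule aside, 15.2 kcal/mol separates the value at B3LYP-D3(BJ)/def2-SVP from the value at ωB97M-V/def2-TZVP.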